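The part that moves is a single bond between a benzene ring and a nitrogen-containing ring, and you asked how its turn compares across this set of molecules. The step, each time, is a biaryl-type turn through the plane. Before any energy, read the atoms on either side of each axis, and note what else hangs from the two rings. OrbMol v2 (a neural network potential) produced the geometries and energies.

Begin with `O[c:8]1ccc(Cl)[cH:1][c:3]1-[n:7]1[cH:4]cn[c:6]1-[c:5]1ccc(C(F)(F)F)cc1`, molecule A. Here N7-C3 joins an imidazole ring to a benzene ring, and that benzene ring also carries a chlorine atom opposite the hydroxy group. Of the four atoms beside the axis of molecule A, C6 bears an aryl ring, C4 bears a hydrogen, C8 bears a hydroxy group and C1 bears a hydrogen. A trifluoromethyl group sits at the far end of the ring that starts at C5. In the flat form of molecule A C6 lines up with C1, and C4 with C8. At the saddle point the angle between the two ring planes of molecule A comes to 0°; it is about 60° at the start and about 60° at the end. On the edge where C6 of molecule A faces C1, the closest contact at the saddle point is C5···H1 at 2.19 Å. A turn about C6-C5 of molecule A comes with the motion.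

Now look at `COc1cc[c:9](-[n:15]2nc(-c3ccccc3)[cH:16][c:10]2-[c:13]2[cH:12]cc(OC)c(OC)[c:14]2O)cc1`, molecule B. Its axis, C10-C13, joins a pyrazole ring to a benzene ring, with a phenyl group on the pyrazole carbon next to C16. A methoxy group sits on the carbon next to C14, another sits on the carbon beyond it, and a third lies at the far end of the ring that starts at C9. Of the four atoms beside the axis of molecule B, C16 bears a hydrogen, N15 bears an aryl ring, C12 bears a hydrogen and C14 bears a hydroxy group. In the flat form of molecule B N15 lines up with C12, and C16 with C14. The twist of one ring against the other of molecule B is about 50° at the start, 0° at the saddle and about 50° at the end. Where N15 of molecule B passes C12, the nearest approach is C9···H12 at 2.29 Å. The group joined through C9-N15 of molecule B turns as well.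

Last comes `O=C(N[C@H](C(=O)O)C1CCCCC1)c1n[n:18](-[c:20]2ccc(F)cc2)[c:24](-[c:23]2[c:19]([OH:21])ccc[c:22]2O)[cH:25]1`, molecule C. Its axis, C23-C24, also joins a pyrazole ring to a benzene ring. The pyrazole carbon beyond C25 holds an amide, whose nitrogen leads to a carbon carrying a carboxylic acid and a cyclohexyl ring, and a fluorine atom sits at the far end of the ring that starts at C20. Of the four atoms beside the axis of molecule C, C22 bears a hydroxy group, C19 bears a hydroxy group, C25 bears a hydrogen and N18 bears an aryl ring. At the saddle point C19 of molecule C faces C25 and C22 faces N18. At the start the twist about C23-C24 of molecule C is about 65°, at the transition state 0°, at the end about 65°. At the transition state, where C19 of molecule C meets C25, O21···H25 is down to 2.06 Å. A turn about N18-C20 of molecule C comes with the motion.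

How do the barriers rank? Counting starts at the starting form, with gas-phase electronic energy. The computation gives a 4.1 kcal/mol barrier for molecule B. One starting conformer of each molecule was followed. The end of molecule B lies at 0.1 kcal/mol against the start, which counts as level. Next comes a 9.9 kcal/mol barrier for molecule A. One saddle point was computed in each molecule, and others may exist. The end of molecule A lies at 0.0 kcal/mol against the start, which counts as level. The final profile carries a 15.2 kcal/mol barrier for molecule C. The potential imitates ωB97M-V with def2-TZVPD. End minus start of molecule C comes to 0.0 kcal/mol, and the two count as level. Ranked by rising barrier: molecule B, molecule A, molecule C. Set that order beside the drawings, where molecule A has an imidazole ring on its axis and molecules B and C have pyrazole rings. These are different molecules, so a gap in barrier need not come from the axis alone.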